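`C[C:8](C)=[N:7][C:3](N)=[C:2](C)C`

The ring of atoms in which the bonds change has four members, C8, N7, C3 and C2, and the reaction is drawn as `C[C:8](C)=[N:7][C:3](N)=[C:2](C)C>>C[C:8]1(C)[N:7]=[C:3](N)[C:2]1(C)C`. This discussion is confined to that single step.

The reactant is an open chain. C8 carries two methyl groups and is double-bonded to N7; N7 is single-bonded to C3; C3 carries an amino group and is double-bonded to C2; and C2 carries two methyl groups. The reactant therefore holds two double bonds, with the single bond C3-N7 between them. The product as drawn has a closed ring of four atoms and one remaining double bond. Going round that ring, N7 lies between C8 and C3, and C2 lies between C3 and C8. In the product, each of C8 and C2 has bonds to two methyl carbons and to two ring atoms. The amino group and the four methyl groups stand on the same atoms at both ends of the reaction, and no bond to hydrogen is among those that change.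

Reading the two drawings against each other gives the list of changes. C8-C2 forms and closes the ring. C3-C2 drops to a single bond. C8-N7 drops to a single bond. C3-N7 rises to a double bond. The last three connect the same atoms at both ends and differ in order alone.

The drawings leave three matters open. Where along the path does the transition state lie? How high does it stand above the reactant? And do the four bonds change in one stage or in several? A further question concerns the new bond alone: at which point of the path has C8-C2 gone through the middle of its change?

The answers need two conventions. Energies are given in electronic energy at B3LYP-D3(BJ)/def2-SVP in the gas phase, unless something else is named, and a barrier is counted from the minimum at the reactant end of the path. By bond order is meant the Wiberg bond order in the IAO basis, by charge the IAO charge.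

The place to look in the molecule is the gap between C8 and C2, the two carbons that carry the methyl groups and share no bond in the reactant. On the climb, at 23% of the stretch of the path in which the bonds change the electronic energy at B3LYP-D3(BJ)/def2-SVP in the gas phase is 30.8 kcal/mol above the minimum at the reactant end of the path, with C8-C2 at 2.50 Å (bond order 0.19).

The next thing to look at is the top of that climb. The transition state lies at 49% of the stretch of the path in which the bonds change. Judged by how far the bond changes have come, the transition state is central. For the new bond, C8-C2 reaches half of its change at 51% of the stretch of the path in which the bonds change. Along the path the bonds change in one stage.

The height of that top is the next matter. The climb comes out as a 35.8 kcal/mol barrier in electronic energy above the minimum at the reactant end of the path at B3LYP-D3(BJ)/def2-SVP in the gas phase. Beside it stands a 36.9 kcal/mol barrier in electronic energy above the minimum at the reactant end of the path at ωB97M-V/def2-TZVP//B3LYP-D3(BJ)/def2-SVP in the gas phase.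

Beyond the top, the gap between C8 and C2 is again the thing to look at, and with it the bond order of that new link. Next, at 74% of the stretch of the path in which the bonds change the electronic energy at B3LYP-D3(BJ)/def2-SVP in the gas phase is 29.3 kcal/mol above the minimum at the reactant end of the path, with C8-C2 at 1.97 Å (bond order 0.73). At 74% of that stretch the path is not yet at its end: the energy there lies 28.0 kcal/mol above the minimum at the product end of the path. The calculation gives a reaction energy of 1.3 kcal/mol in electronic energy between the minima at the two ends of the path at B3LYP-D3(BJ)/def2-SVP in the gas phase. On the same geometries ωB97M-V/def2-TZVP gives this step a reaction energy of -2.9 kcal/mol. Whether the step is uphill or downhill therefore depends on the level.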